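Student: When somebody quotes the barrier of this step, which number do they mean?

Tutor: Let us begin with the drawing: `C[SiH2:3][CH2:4]/[CH:7]=[CH:9]/c1cc(F)cc(F)c1>>C[SiH2:3][C@@H:9](c1cc(F)cc(F)c1)[CH:7]=[CH2:4]`. Si3 carries a methyl group and two hydrogens, and it is bonded to the methylene carbon C4. C4 is joined to C7, C7 is double-bonded to C9, and C9 carries a phenyl ring with two fluorine atoms. On the right, Si3 stands on C9, the ring stays on C9, and C4 has become a methylene end. So Si3-C9 forms, Si3-C4 breaks, C4-C7 rises to a double bond and C7-C9 drops to a single bond.

As drawn, from left to right, this step is a 1,3-silyl shift of an allylsilane.

Your question now divides in two. Which kind of energy is being quoted? And from which zero is the climb counted?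

Let us fix the convention. What follows is electronic energy at ωB97M-V/def2-TZVP on geometries from B3LYP-D3(BJ)/def2-SVP in the gas phase wherever nothing else is named, with each barrier counted from the reactant at its lowest located minimum.

On that footing the step has a 46.7 kcal/mol barrier in electronic energy above the reactant at its lowest located minimum at ωB97M-V/def2-TZVP//B3LYP-D3(BJ)/def2-SVP in the gas phase. Now we work through the kinds of energy, one at a time. Next comes a 45.6 kcal/mol barrier in electronic energy with zero-point energy above the reactant at its lowest located minimum at ωB97M-V/def2-TZVP//B3LYP-D3(BJ)/def2-SVP in the gas phase. Seen as a shift, going from electronic energy to electronic energy with zero-point energy at B3LYP-D3(BJ)/def2-SVP in the gas phase lowers the barrier, counted from the reactant at its lowest located minimum, by 1.1 kcal/mol.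

The following entry is a 45.2 kcal/mol barrier in enthalpy above the reactant at its lowest located minimum at ωB97M-V/def2-TZVP//B3LYP-D3(BJ)/def2-SVP in the gas phase. As a shift, going from electronic energy to enthalpy at B3LYP-D3(BJ)/def2-SVP in the gas phase lowers the barrier, counted from the reactant at its lowest located minimum, by 1.5 kcal/mol.

The free energy of activation is the difference in free energy between the transition state and the reactant, at a chosen temperature and standard state.

In its plain form the step has a 47.3 kcal/mol barrier in free energy (harmonic, 1 atm) above the reactant at its lowest located minimum at ωB97M-V/def2-TZVP//B3LYP-D3(BJ)/def2-SVP in the gas phase. Set beside the electronic figure, going from electronic energy to free energy (harmonic, 1 atm) at B3LYP-D3(BJ)/def2-SVP in the gas phase moves the barrier, counted from the reactant at its lowest located minimum, by 0.6 kcal/mol, which counts as about the same. Changing the standard state gives a 47.3 kcal/mol barrier in free energy (harmonic, 1 M) above the reactant at its lowest located minimum at ωB97M-V/def2-TZVP//B3LYP-D3(BJ)/def2-SVP in the gas phase.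

What about the soft vibrations? Their separate treatment gives a 46.6 kcal/mol barrier in free energy (low modes after Grimme, 1 atm) above the reactant at its lowest located minimum at ωB97M-V/def2-TZVP//B3LYP-D3(BJ)/def2-SVP in the gas phase. Once again as a shift, going from electronic energy to free energy (low modes after Grimme, 1 atm) at B3LYP-D3(BJ)/def2-SVP in the gas phase moves the barrier, counted from the reactant at its lowest located minimum, by 0.1 kcal/mol, which counts as about the same. With the other standard state we have a 46.6 kcal/mol barrier in free energy (low modes after Grimme, 1 M) above the reactant at its lowest located minimum at ωB97M-V/def2-TZVP//B3LYP-D3(BJ)/def2-SVP in the gas phase.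

That leaves the zero. All of these figures share one starting point, but the path has an end of its own on the reactant side. From there the climb comes out as a 46.2 kcal/mol barrier in electronic energy above the minimum at the reactant end of the path at ωB97M-V/def2-TZVP//B3LYP-D3(BJ)/def2-SVP in the gas phase.

Where does the step lead?

The step has a reaction energy of 3.6 kcal/mol in electronic energy between the minima at the two ends of the path at ωB97M-V/def2-TZVP//B3LYP-D3(BJ)/def2-SVP in the gas phase.

The geometry level gives a reaction energy of 5.4 kcal/mol in electronic energy between the minima at the two ends of the path at B3LYP-D3(BJ)/def2-SVP in the gas phase.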